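`CO[c:5]1c(=O)o[cH:6][cH:1][cH:4]1.FC(F)(F)[C:7]#[CH:2]`

C5-C2 and C6-C7 are the two bonds that have to be made, and no pair of atoms bonded on the left is parted on the right: `CO[c:5]1c(=O)o[cH:6][cH:1][cH:4]1.FC(F)(F)[C:7]#[CH:2]>>CO[C@@:5]12C(=O)O[C@@H:6]([CH:1]=[CH:4]1)[C:7](C(F)(F)F)=[CH:2]2`.

As drawn, from left to right, this step is a Diels-Alder reaction of a 2-pyrone with an alkyne.

What are the two molecules on the left? The pyrone `COc1cccoc1=O` is a six-membered ring of five carbons and one oxygen, with a carbonyl group next to the ring oxygen and a methoxy group on the carbon next to the carbonyl carbon. Its partner `C#CC(F)(F)F` is an alkyne with a trifluoromethyl group on one end and a hydrogen on the other.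

Which atoms take part, and what do they carry? C5 bears the methoxy group and is bonded to the carbonyl carbon and to C4. C6 bears one hydrogen and is bonded to the ring oxygen and to C1. In the alkyne, C7 bears the trifluoromethyl group and C2 bears the hydrogen. The new bonds link C5 to C2 and C6 to C7.

What becomes of the multiple bonds? In the pyrone as drawn, C5-C4 and C1-C6 are double bonds and C4-C1 is a single bond. On the product side, C5-C4 drops to a single bond, C1-C6 drops to a single bond, and C4-C1 rises to a double bond. The triple bond C2-C7 becomes a double bond.

What is the molecule on the right? The product `CO[C@:5]12[CH:4]=[CH:1][C@H:6](OC1=O)[C:7](C(F)(F)F)=[CH:2]2` is a bridged bicyclic lactone with C5 and C6 as its bridgeheads. One link between them runs through the carbonyl carbon and the ring oxygen, one through C4 and C1, and one through C2 and C7.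

The energies are electronic, in the gas phase; by reaction energy is meant the difference between the separate, relaxed molecules of the two sides; one set of geometries, optimised at B3LYP-D3(BJ)/def2-SVP, serves both levels. The reaction energy of this step is -38.7 kcal/mol at M06-2X/def2-TZVP, -43.7 kcal/mol at ωB97M-V/def2-TZVP: a shift of -5.0 kcal/mol. For this class (389 counted steps), the shift has its median at -4.9 kcal/mol; -5.9 kcal/mol to -4.3 kcal/mol holds eight of ten; this step, one of those counted, lies inside that span. As to a further step of the class, the class's rule gives its reaction energy at ωB97M-V/def2-TZVP as the one at M06-2X/def2-TZVP less 4.9 kcal/mol, with a margin of 1.0 kcal/mol, that span's farthest reach from its median; it is the shift's spread that the margin measures: how near either level comes to the true value is another matter. This step by the rule: -38.7 kcal/mol less 4.9 kcal/mol comes to -43.6 kcal/mol; the value computed at ωB97M-V/def2-TZVP is -43.7 kcal/mol; 0.1 kcal/mol apart, inside the margin.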